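`C[C:8](=O)[O:7][N-:4][C:9](=[O:5])[CH2:3]c1cccc([N+](=O)[O-])c1`

C3-N4 has to form, while C3-C9 and N4-O7 have to break. Here is the step as drawn: `C[C:8](=O)[O:7][N-:4][C:9](=[O:5])[CH2:3]c1cccc([N+](=O)[O-])c1>>C[C:8](=O)[O-:7].O=[N+]([O-])c1cccc([CH2:3][N:4]=[C:9]=[O:5])c1`. The step drawn here, read from left to right, is a Lossen rearrangement of an O-acyl hydroxamate anion to an isocyanate and a carboxylate ion.

I read the left side atom by atom. N4 is the anionic nitrogen, and it has two neighbours: C9, the carbonyl carbon that bears O5, and O7, the oxygen that ties N4 to the acetyl carbon C8. C3 is a methylene carbon that joins C9 to a benzene ring with a nitro group in the meta position. On the right, C3 and the ring sit on N4, C9 holds N4 and O5, and C9-N4 rises to a double bond. O7 leaves with C8 as a free carboxylate ion. The ring and its nitro group are the same on both sides. So C3 has to change partners, from C9 to N4, and N4 has to give up O7. N4 starts with C9 and O7 as neighbours and ends with C3 and C9.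

The drawing gives no sequence for these changes and no height for the climb, and those are what I want from the calculation. Here the level is B3LYP-D3(BJ)/ma-def2-SVP (with p functions on hydrogen) in a conductor-like polarizable continuum model of water, energies are told in electronic energy and a barrier is measured from the minimum at the reactant end of the path, save where something else is named; the geometries were optimised in that medium too. For the bonds, by bond order is meant the Wiberg bond order in the IAO basis.

Around N4 and C3, the point at 1% of the stretch of the path in which the bonds change has an electronic energy at B3LYP-D3(BJ)/ma-def2-SVP (with p functions on hydrogen) in a conductor-like polarizable continuum model of water of 8.4 kcal/mol above the minimum at the reactant end of the path, with 2.35 Å for C3-N4 (bond order 0.03), 1.58 Å for C3-C9 (0.89), 1.63 Å for N4-O7 (0.81).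

Where does the transition state lie? The transition state comes at 38% of the stretch of the path in which the bonds change. In the calculation, the climb to it comes out as a 26.6 kcal/mol barrier at B3LYP-D3(BJ)/ma-def2-SVP (with p functions on hydrogen) in a conductor-like polarizable continuum model of water, in electronic energy, above the minimum at the reactant end of the path. Beside that stands a 30.4 kcal/mol barrier at ωB97M-V/def2-TZVP//B3LYP-D3(BJ)/ma-def2-SVP (with p functions on hydrogen) in a conductor-like polarizable continuum model of water, in electronic energy, above the minimum at the reactant end of the path.

How far have the three forming and breaking bonds come at that saddle point? At the transition state the three forming and breaking bonds stand, on average, at 48% of their change in bond order; under 40% counts as early and over 60% as late, so it is central; the per cent of the stretch measures something else, the place on the way. And how does N4-O7 stand against the other two there? N4-O7 is further along than C3-N4 at the transition state, and N4-O7 is further along than C3-C9 at the transition state.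

Do the bonds change together or one after the other? Along the path N4-O7 changes before C3-N4. The path runs in one stage.

Look next at C3 and its two partners, N4 and C9: the point at 52% of the stretch of the path in which the bonds change has an electronic energy at B3LYP-D3(BJ)/ma-def2-SVP (with p functions on hydrogen) in a conductor-like polarizable continuum model of water of 21.7 kcal/mol above the minimum at the reactant end of the path, with 1.97 Å for C3-N4 (bond order 0.47), 1.92 Å for C3-C9 (0.31), 2.31 Å for N4-O7 (0.09). The path goes on beyond the point at 52% of that stretch: the energy there is still 54.5 kcal/mol above the minimum at the product end of the path. For the step as drawn, the calculation finds a reaction energy of -32.8 kcal/mol at B3LYP-D3(BJ)/ma-def2-SVP (with p functions on hydrogen) in a conductor-like polarizable continuum model of water, in electronic energy, between the minima at the two ends of the path.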